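`c1cc[n:2]cc1.CC[CH:5](CC)[Cl:6]`

Notes to self on this step. C5 carries two ethyl groups, one hydrogen and Cl6. The azine is a six-membered ring with one nitrogen. N2 is that nitrogen, and a ring carbon bearing a hydrogen stands on each side of it. The reaction as drawn: `c1cc[n:2]cc1.CC[CH:5](CC)[Cl:6]>>CC[CH:5](CC)[n+:2]1ccccc1.[Cl-:6]`. As drawn, from left to right, this step is a Menshutkin-type alkylation of an azine at nitrogen by an alkyl halide. N2-C5 forms and C5-Cl6 breaks, and the drawn products are a ring with a formal positive charge on N2 and a free chloride.

What should happen, going by the structures alone? The forecaster pictured N2 attacking C5 from the side opposite Cl6. It reasoned that pyridine is only a moderate nucleophile. The forecaster judged chloride to be a middling leaving group. It reasoned that the two ethyl groups would get in the way of N2. The forecaster thought that the continuum would help the ionic products, and it thought that the partly charged transition state would gain less. The forecaster concluded that this would be a slow process. The forecaster reasoned that N2 is a weaker nucleophile than C5-Cl6 is a good leaving bond, so C5-Cl6 should lengthen before N2-C5 has shortened much. The forecaster expected a late transition state, with the new bond still long. It expected a single displacement through one saddle point, with no intermediate.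

Now to the path. What follows is electronic energy at B3LYP-D3(BJ)/ma-def2-SVP (with p functions on hydrogen) in a conductor-like polarizable continuum model of acetonitrile wherever nothing else is named, with each barrier counted from the complex of the two partners; the geometries were optimised in that medium too. Bond orders are Wiberg bond orders in the IAO basis and charges are IAO charges.

The bonds to watch are N2-C5 and C5-Cl6, and at 25% of the stretch of the path in which the bonds change the electronic energy at B3LYP-D3(BJ)/ma-def2-SVP (with p functions on hydrogen) in a conductor-like polarizable continuum model of acetonitrile is 14.0 kcal/mol above the complex of the two partners, with N2-C5 at 2.54 Å (bond order 0.09), C5-Cl6 at 2.29 Å (0.57).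

Where does the transition state lie? The transition state comes at 40% of the stretch of the path in which the bonds change. At the transition state, N2-C5 is less advanced than C5-Cl6. The blind forecast that the transition state would be late does not hold: judged by how far the bond changes have come, the transition state is early.

How high is the saddle point? The calculation gives a barrier of 22.4 kcal/mol in electronic energy above the complex of the two partners at ωB97M-V/def2-TZVP//B3LYP-D3(BJ)/ma-def2-SVP (with p functions on hydrogen) in a conductor-like polarizable continuum model of acetonitrile. The path itself has a barrier of 15.4 kcal/mol in electronic energy above the complex of the two partners at B3LYP-D3(BJ)/ma-def2-SVP (with p functions on hydrogen) in a conductor-like polarizable continuum model of acetonitrile. The blind forecast of 27.0 kcal/mol for the barrier in electronic energy above the complex of the two partners at B3LYP-D3(BJ)/ma-def2-SVP (with p functions on hydrogen) in a conductor-like polarizable continuum model of acetonitrile was 11.6 kcal/mol too high.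

Do N2-C5 and C5-Cl6 change together or one after the other? The blind forecast that C5-Cl6 would change before N2-C5 along the path holds: along the path C5-Cl6 changes before N2-C5. C5-Cl6 reaches half of its change at 34% of the stretch of the path in which the bonds change, and N2-C5 reaches half of its change at 63% of that stretch. On the shape of the path, the blind forecast that the path would run in one stage holds: along the path the bonds change in one stage.

Back on the path, the bond to look at is C5-Cl6, and at 49% of the stretch of the path in which the bonds change the electronic energy at B3LYP-D3(BJ)/ma-def2-SVP (with p functions on hydrogen) in a conductor-like polarizable continuum model of acetonitrile is 14.7 kcal/mol above the complex of the two partners, with N2-C5 at 2.28 Å (bond order 0.29), C5-Cl6 at 2.58 Å (0.27). The point at 49% of that stretch is not the path's end: its energy stands 37.9 kcal/mol above the minimum at the product end of the path. The calculation finds a reaction energy in electronic energy between the minima at the two ends of the path at B3LYP-D3(BJ)/ma-def2-SVP (with p functions on hydrogen) in a conductor-like polarizable continuum model of acetonitrile that comes to -23.2 kcal/mol. On the same geometries the more reliable ωB97M-V/def2-TZVP gives this step a reaction energy of -15.6 kcal/mol.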